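Notes to self on the ring opening of `CC1CC(C)N(O)N1`. What the forecaster could see: the drawn structures, the list of bonds that change, and the level and medium of the calculation. What it could not see: any energy, any length, any bond order. Everything in the next paragraph is therefore reasoning from the drawing alone.

The drawing first. The reactant `C[CH:6]1[NH:4][N:3](O)[CH:8](C)[CH2:7]1` is a saturated ring of five atoms, with a hydroxyl group on N3 and a methyl group each on C6 and C8. Two ring bonds go: C6-C7 breaks and C8-N3 breaks. What is left are two fragments, `C[CH-:6]/[NH+:4]=[N:3]/O` and `C[CH:8]=[CH2:7]`. In the nitrogen fragment C6 is drawn with the negative formal charge and N4 with the positive one. The other fragment is propene, where C8-C7 rises to a double bond.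

Now the forecast. The forecaster reasoned that both breaking bonds are ordinary single bonds in a saturated ring, and that nothing in the ring is polarised beforehand toward the charges of the product. It expected that both bonds would have to stretch before the new pi bonds could take over. The forecaster judged the driving force to be weak, since the nitrogen fragment is charge-separated and the alkene is unactivated. The reverse addition should be downhill, so the ring opening would have to pay that energy back plus a barrier on top; the forecaster concluded that the climb would be high. Because it expected the step to be uphill, it expected a transition state that looks like the products. On the lengths, the forecaster thought that C6-C7 would be the tighter of the two contacts at the saddle point, and that C8-N3 would be stretched further.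

On to what the calculation has, geometry first. At the start the ring has C6-C7 at 1.56 Å at the reactant end of the path and C8-N3 at 1.49 Å. For the carbon-carbon contact the optimised saddle point has C6-C7 at 2.26 Å at the transition state; the forecast of 2.20 Å for C6-C7 is 0.06 Å shorter than the calculated value and counts as a hit. The carbon-nitrogen contact comes out as C8-N3 at 2.38 Å. The forecast of 2.30 Å for C8-N3 is 0.08 Å shorter than the calculated value and counts as a hit. The reacting atoms form a ring of five atoms at this point, and the path has a single stage.

How far have the bonds come? A convention before that: charges are IAO charges and bond orders are Wiberg bond orders in the IAO basis, at B3LYP-D3(BJ)/def2-SVP. In these terms C6-C7 has made 68% of its change in bond order at the transition state, and C8-N3 has made 73% of its change in bond order. The bonds that take over show a bond order of 1.60 for C8-C7, a bond order of 1.32 for C6-N4 and a bond order of 1.25 for N3-N4. The same analysis yields a synchronicity of 0.96 at the transition state. As to where the saddle point sits on the path, the blind forecast that the transition state would be late holds: the saddle point is late.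

Last the energies, with the convention stated once: energies are given in electronic energy at M06-2X/def2-TZVP//B3LYP-D3(BJ)/def2-SVP in the gas phase, unless something else is named, and a barrier is counted from the minimum at the reactant end of the path. The two ends of the path are separated by a reaction energy of 48.1 kcal/mol in electronic energy between the minima at the two ends of the path at M06-2X/def2-TZVP//B3LYP-D3(BJ)/def2-SVP in the gas phase. For the climb itself the calculation finds a barrier in electronic energy above the minimum at the reactant end of the path at M06-2X/def2-TZVP//B3LYP-D3(BJ)/def2-SVP in the gas phase that comes to 56.6 kcal/mol. Set against that number, the blind forecast of 45.0 kcal/mol for the barrier in electronic energy above the minimum at the reactant end of the path at M06-2X/def2-TZVP//B3LYP-D3(BJ)/def2-SVP in the gas phase lies 11.6 kcal/mol under the calculated value.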